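Question: for the insertion of `C=C=O` into the acyl-vinyl bond of `C=CC(=O)C#N` to give `C=CC(=O)CC(=O)C#N`, what would somebody who sees only the structures forecast for the barrier, for the changing bonds and for the position of the transition state, and what does the calculation give?

On seeing the structures, the forecaster thought of a four-centre arrangement in which one carbon-carbon single bond dissolves while two new ones appear. The forecaster reasoned that the terminal carbon of the ketene would be its nucleophilic end. It reasoned that the acyl carbon next to the cyano group should be strongly electrophilic, so the contact between these two carbons was expected to be the most advanced interaction. The forecaster argued that the double bond next to the migrating vinyl carbon could stabilise that carbon as it detaches. Even so, it reasoned that a four-centre geometry and the rupture of a genuine single bond between carbons should be costly, and it expected a barrier above that of ordinary additions but below that of a homolysis. For the geometry, the forecaster pictured the vinyl carbon held between its old and its new partner. The breaking bond was therefore expected to be considerably stretched, and the forming bond to the central ketene carbon was expected to be longer than the breaking one. The forecaster judged that bond making and bond breaking would each be about equally advanced, so it expected a central transition state.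

The labelled reaction is `O=[C:2]=[CH2:9].C=[CH:5][C:1](=O)C#N>>C=[CH:5][C:2](=O)[CH2:9][C:1](=O)C#N`. Read off the drawing, C9-C1 forms, C2-C5 forms, and C1-C5 breaks. C9-C2 is a double bond in the ketene and drops to a single bond in the product. The four atoms C1, C5, C2 and C9 make up the ring of the transition state.

The geometry comes next. The calculation gives C9-C1 at 1.59 Å and C2-C5 at 1.99 Å and C1-C5 at 1.70 Å at the transition state. On the pair of bonds at the vinyl carbon: C1-C5 at the transition state, 1.70 Å, is shorter than C2-C5, 1.99 Å.

A word on terms is needed for the bond orders: by bond order is meant the Wiberg bond order in the IAO basis, by charge the IAO charge, at B3LYP-D3(BJ)/def2-SVP on the data set's geometries. For the bond between the ketene terminus and the acyl carbon the calculation gives a bond order of 0.85 for C9-C1 at the transition state, and for the bond to the vinyl carbon it gives a bond order of 0.38 for C2-C5. The old bond of the vinyl carbon shows a bond order of 0.71 for C1-C5, and the former ketene double bond shows a bond order of 1.06 for C9-C2. On how far each has come: C9-C1 has made 87% of its change in bond order, C2-C5 has made 37% of its change in bond order, and C1-C5 has made 32% of its change in bond order. Compared with the guess that the two would be about equally advanced, bond making overall runs ahead of bond breaking, chiefly through C9-C1. For the set as a whole, the three forming and breaking bonds have made 52% of their change in bond order on average. The charges in the four-membered ring are C1 with a charge of 0.28 e, C5 with a charge of -0.24 e and C2 with a charge of 0.51 e, beside C9 with a charge of -0.33 e.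

Now the energies, with their convention: what follows is electronic energy at B3LYP-D3/TZVP in the gas phase wherever nothing else is named, with each barrier counted from the separate reactants, each as the data set optimised it on its own. The energies are the RGD1 data set's own, at B3LYP-D3/TZVP; the set assigned the saddle point to this reaction with a trained classifier and reports no path followed from it at a DFT level; bond orders and charges are ours, at B3LYP-D3(BJ)/def2-SVP on the data set's geometries. For the forward direction the calculation gives a barrier of 52.1 kcal/mol in electronic energy at B3LYP-D3/TZVP in the gas phase (above the separate reactants, each as the data set optimised it on its own). For the balance between the two sides it gives a reaction energy in electronic energy at B3LYP-D3/TZVP in the gas phase (between the molecules of the two sides, each as the data set optimised it on its own) that comes to -19.5 kcal/mol. For the back reaction it gives a 71.6 kcal/mol reverse barrier in electronic energy at B3LYP-D3/TZVP in the gas phase (above the product as the data set optimised it on its own).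

The verdicts come item by item. On the forming bond at the vinyl carbon: the blind forecast of 2.15 Å for C2-C5 at the transition state is 0.16 Å longer than the calculated value. On the breaking bond: the forecast of 2.05 Å for C1-C5 is 0.35 Å longer than the calculated value. On the position of the saddle point: the blind forecast that the transition state would be central holds: this is a central transition state. On the height of the barrier: the blind forecast of 48.0 kcal/mol for the barrier in electronic energy at B3LYP-D3/TZVP in the gas phase (above the separate reactants, each as the data set optimised it on its own) lies 4.1 kcal/mol under the calculated value.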